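`O=c1o[cH:4][cH:8][cH:1][cH:5]1.c1csc([CH:6]=[CH2:3])c1>>O=C1O[C@@H:4]2[CH:8]=[CH:1][C@H:5]1[C@@H:6](c1cccs1)[CH2:3]2`

`O=c1o[cH:4][cH:8][cH:1][cH:5]1.C1CC1[CH:6]=[CH2:3]>>O=C1O[C@@H:4]2[CH:8]=[CH:1][C@H:5]1[C@@H:6](C1CC1)[CH2:3]2`

Each of the two reactions drawn here, read from left to right, is a Diels-Alder reaction of a 2-pyrone with an alkene.

The single change between the two structures is the group on C6, an atom that takes up one of the new bonds: the 2-thienyl member carries there a five-membered ring of four carbons and one sulfur, joined through the carbon next to sulfur, and the cyclopropyl member a three-membered ring of carbon. The other reactant is the same molecule in both: a six-membered ring of one oxygen and five carbons, with the carbonyl carbon lying between the ring oxygen and C5. Its diene runs C5, C1, C8, C4, and C4 is bonded to the ring oxygen. In the alkene, C6 is doubly bonded to C3, a methylene end. Two bonds form, C5-C6 and C4-C3, and none breaks. C6-C3 drops to a single bond, as do C5-C1 and C8-C4, and C1-C8 rises to a double bond. Each product is a bicyclic ester with C4 and C5 as bridgeheads, linked by three two-atom bridges: C8 and C1, the ring oxygen and the carbonyl carbon, and C3 and C6.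

Gaps of 1.0 kcal/mol or less are left uncalled; each structure is the one optimised in the gas phase, and the solvent model is laid on it by a single point; every barrier below is an electronic energy at B3LYP-D3(BJ)/def2-SVP; both members' barriers are counted from the separated molecules. The 2-thienyl member's barrier stands at 13.1 kcal/mol and the cyclopropyl member's at 16.4 kcal/mol in the gas phase; between the two lies a gap of 3.3 kcal/mol, the 2-thienyl member being the lower. In a conductor-like polarizable continuum model of acetonitrile the barrier is 13.0 kcal/mol for the 2-thienyl member and 16.5 kcal/mol for the cyclopropyl member; between the two lies a gap of 3.5 kcal/mol, the 2-thienyl member being the lower. From the gas phase to the conductor-like model of acetonitrile the 2-thienyl member's barrier moves by -0.1 kcal/mol and the cyclopropyl member's by +0.1 kcal/mol; the gap, the cyclopropyl member's barrier less the 2-thienyl member's, goes from +3.3 kcal/mol to +3.5 kcal/mol: a move of 0.2 kcal/mol. With 178 pairs of 125 reactions of this class counted, a gap moves by 0.7 kcal/mol in the median where a barrier moves by 0.6 kcal/mol (sizes alone), and by 1.2 kcal/mol or less in eight pairs of ten; among the 128 pairs with a called gap in the gas phase the order is the same in the conductor-like model of acetonitrile for 111, the other way round for none and too close to call for 17; this pair is among those counted. Turning to a further pair of the class, the gap in the conductor-like model of acetonitrile is estimated as the gap in the gas phase, plus or minus 1.2 kcal/mol in eight cases of ten; against a gap's 0.7 kcal/mol, a barrier's own median move is 0.6 kcal/mol: no more; none of these numbers says how accurate the continuum model is. The gap of this pair moves by 0.2 kcal/mol, which lies within the 1.2 kcal/mol of eight in ten; the 2-thienyl member has the lower barrier in the gas phase and in the conductor-like model of acetonitrile alike: the order holds.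

How often such an estimate holds was counted on some computed cases of the class; for further cases it may hold less often.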